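`C/[N:8]=[N+:9](\C)[N-:3]c1cccc(Cl)c1.Br[C:2]#[CH:7]>>C[N:8]1[N:9](C)[N:3](c2cccc(Cl)c2)[C:2](Br)=[CH:7]1`

`C/[N:8]=[N+:9](\C)[N-:3]c1ccccc1.Br[C:2]#[CH:7]>>C[N:8]1[N:9](C)[N:3](c2ccccc2)[C:2](Br)=[CH:7]1`

Taken from left to right as drawn, the one reaction is a 1,3-dipolar cycloaddition of an azimine to an alkyne and so is the other.

The 3-chlorophenyl member and the phenyl member share one alkyne, with bromine on C2 and hydrogen on C7, and an azimine chain of three nitrogen atoms, N8, N9 and N3, with a methyl group on N8 and another on N9. The left-hand side of each member holds two separate molecules, the azimine and the alkyne. The azimine is drawn with a double bond N8-N9, a formal positive charge on N9 and a formal negative charge on N3. The right-hand side of each member holds one molecule, a five-membered ring of N8, N9, N3, C2 and C7, with no formal charges. Two bonds form, the same in both members: N8-C7 and N3-C2. No bond breaks. N8-N9 drops to a single bond, and C7-C2, a triple bond on the left-hand side, is a double bond on the right-hand side.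

The one group that is changed is the aryl group on N3: a phenyl group in the phenyl member, a 3-chlorophenyl group in the 3-chlorophenyl member. On both sides of each member this group is bound directly to N3, an atom of the new bond N3-C2. The chlorine atom stands on the ring of that group, two ring bonds away from the ring carbon bound to N3; the phenyl member has a hydrogen atom in that position.

Only the level changes; the reaction energies stay electronic and in the gas phase; a reaction energy is, for both members, the difference between the separate, relaxed molecules of the two sides, left-hand side subtracted from right-hand side; which member has the lower, that is the more negative, reaction energy is said only for differences above 1.0 kcal/mol; the structures of reactants and products were optimised once, at B3LYP-D3(BJ)/def2-SVP, and both levels use them. For the reaction energy at M06-2X/def2-TZVP the calculation returns -65.4 kcal/mol for the 3-chlorophenyl member and -57.3 kcal/mol for the phenyl member, so that the 3-chlorophenyl member lies 8.1 kcal/mol lower. The reaction energies at ωB97M-V/def2-TZVP are -69.2 kcal/mol (the 3-chlorophenyl member) and -61.1 kcal/mol (the phenyl member); the difference comes to 8.1 kcal/mol, and the lower value belongs to the 3-chlorophenyl member. The difference, the phenyl member's reaction energy less the 3-chlorophenyl member's, is itself a reaction energy: that of a formal exchange, the phenyl member's reaction run forwards and the 3-chlorophenyl member's run backwards. From M06-2X/def2-TZVP to ωB97M-V/def2-TZVP, -3.8 kcal/mol is the shift of the 3-chlorophenyl member's reaction energy and -3.8 kcal/mol that of the phenyl member's; the difference is +8.1 kcal/mol both times: unchanged to the tenth. The count for this class covers 570 pairs built from 377 reactions: the median sizes are 2.8 kcal/mol for the shift of a reaction energy and 0.3 kcal/mol for the change of a difference; in eight pairs out of ten the change stays at 0.7 kcal/mol or less; ranking is possible at M06-2X/def2-TZVP for 473 pairs: at ωB97M-V/def2-TZVP the ranking comes out the same in 444, opposite in none, too close to call in 29; this pair was itself counted. For a pair of the class that was not counted, take the difference as it stands at M06-2X/def2-TZVP and use that value at ωB97M-V/def2-TZVP: eight pairs out of ten stay within 0.7 kcal/mol; of the 473 ranked pairs the ranking survives in 444; one reaction energy alone shifts by 2.8 kcal/mol in the median, at least double the 0.3 kcal/mol of a difference; the counts compare one setting with the other and give no verdict on either level. The rule holds exactly here: the difference is the same to the tenth at both settings; the 3-chlorophenyl member stays the lower member, at M06-2X/def2-TZVP and at ωB97M-V/def2-TZVP.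

How often such an estimate holds was counted on some computed cases of the class; for further cases it may hold less often.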